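Let us start with what sits on the reacting atoms, so here is the board: `CC(C)(C)[C:1]#[N+:2][N-:9]C.CS[C:5]#[CH:8]>>CS[c:5]1[n:9](C)[n:2][c:1](C(C)(C)C)[cH:8]1`. In the left-hand molecule, C1 carries a tert-butyl group and is joined to N2. N2 leads on to N9, and N9 carries a methyl group. In the other molecule, C5 carries a methylthio group and C8 carries a single hydrogen. Two bonds must form, C1-C8 and N9-C5, and a ring of five atoms closes.

The step drawn here, read from left to right, is a 1,3-dipolar cycloaddition of a nitrile imine to an alkyne.

What should we make of the climb, looking at the structures alone? The forecaster reasoned that the frontier orbitals of this dipole and of the alkyne would lie close. It reasoned that the sulfur lone pair would raise the electron density at C8 for attack on the electrophilic C1. The forecaster judged this electronic match favourable. It expected a cost from the tert-butyl and methylthio groups and from bending the dipole out of its linear shape.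

Then there is the other end of the path. The forecaster reasoned that two pi bonds would become two sigma bonds. It expected the planar conjugated ring of the product to add further stabilisation. The forecaster thought the tert-butyl group and its ring neighbours would temper the total slightly.

To put a number on the climb, we first fix our convention: unless something else is named, an energy here is an electronic energy at ωB97M-V/def2-TZVP on geometries from B3LYP-D3(BJ)/def2-SVP in the gas phase and a barrier is counted from the complex of the two partners. We start from a 7.7 kcal/mol barrier above the complex of the two partners, in electronic energy at ωB97M-V/def2-TZVP//B3LYP-D3(BJ)/def2-SVP in the gas phase. The blind forecast of 14.0 kcal/mol for the barrier in electronic energy above the complex of the two partners at ωB97M-V/def2-TZVP//B3LYP-D3(BJ)/def2-SVP in the gas phase came out 6.3 kcal/mol too high.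

Now we stay on this same saddle point and walk through the kinds of energy. Zero-point energy comes first, and there we have a 7.7 kcal/mol barrier above the complex of the two partners, in electronic energy with zero-point energy at ωB97M-V/def2-TZVP//B3LYP-D3(BJ)/def2-SVP in the gas phase. Enthalpy brings us to a 6.8 kcal/mol barrier above the complex of the two partners, in enthalpy at ωB97M-V/def2-TZVP//B3LYP-D3(BJ)/def2-SVP in the gas phase. The free energy of activation is the difference in free energy between the saddle point and the starting minimum, the quantity that enters a rate constant. Here we write down a 10.9 kcal/mol barrier above the complex of the two partners, in free energy (harmonic, 1 atm) at ωB97M-V/def2-TZVP//B3LYP-D3(BJ)/def2-SVP in the gas phase. Treating the low modes differently gives a 9.2 kcal/mol barrier above the complex of the two partners, in free energy (low modes after Grimme, 1 atm) at ωB97M-V/def2-TZVP//B3LYP-D3(BJ)/def2-SVP in the gas phase. On the other standard state we read off a 10.9 kcal/mol barrier above the complex of the two partners, in free energy (harmonic, 1 M) at ωB97M-V/def2-TZVP//B3LYP-D3(BJ)/def2-SVP in the gas phase.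

Next we keep the structures and vary the method. Keeping the structures of the saddle point and of the minima on both sides as B3LYP-D3(BJ)/def2-SVP gave them, the barrier in electronic energy above the complex of the two partners in the gas phase is 5.4 kcal/mol at B3LYP-D3(BJ)/def2-SVP, 8.2 kcal/mol at M06-2X/6-311+G(d,p), 4.5 kcal/mol at PBE0-D3(BJ)/def2-SVP, 7.4 kcal/mol at ωB97X-D/def2-SVP and 7.7 kcal/mol at ωB97M-V/def2-TZVP.

Last come the continuum media. Going from the gas phase to the SMD (solvation model based on density) continuum model of acetonitrile at B3LYP-D3(BJ)/def2-SVP, in electronic energy, moves the barrier, counted from the complex of the two partners, by 0.5 kcal/mol: the two values count as about the same. Going from the gas phase to the SMD (solvation model based on density) continuum model of toluene at B3LYP-D3(BJ)/def2-SVP, in electronic energy, moves the barrier, counted from the complex of the two partners, by 0.5 kcal/mol: the two values count as about the same.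

Where does the step lead us? The calculation finds a -109.8 kcal/mol reaction energy between the minima at the two ends of the path, in electronic energy at ωB97M-V/def2-TZVP//B3LYP-D3(BJ)/def2-SVP in the gas phase. The blind forecast of -78.0 kcal/mol for the reaction energy in electronic energy between the minima at the two ends of the path at ωB97M-V/def2-TZVP//B3LYP-D3(BJ)/def2-SVP in the gas phase came out 31.8 kcal/mol too high.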